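Notes to self on this one. Groups at the reacting atoms, read off the drawn reaction: `O=C(C[CH3:6])[CH:8]=[O:3]>>O=C1C[CH2:6][CH:8]1[OH:3]`. C8 is an aldehyde carbon: it carries one hydrogen, a double bond to O3, and a bond to the ketone carbon of the chain. C6 is the terminal methyl carbon of an ethyl group. H6 is one of its three hydrogens, and its only carbon neighbour is a methylene, which is bonded in turn to that same ketone carbon. So the reactant is an unbranched four-carbon chain with the ketone and aldehyde groups adjacent, and two carbons, the methylene and the ketone carbon, stand between C6 and C8. There are no formal charges on either side, and one molecule gives one molecule.

The steps of its class are taken from two public data sets and computed anew: those in which the same pattern of bonds between the same elements forms, breaks and changes in order.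

Now the changes, atom by atom. H6 starts on C6 and ends on O3. Two bonds form, C6-C8 and O3-H6, and one breaks, C6-H6. C8-O3 drops to a single bond. At the saddle point, C6, H6, O3 and C8 are the ring of four reacting atoms. The methylene and the ketone group have no bond on the list of changes, and the ketone stays drawn as a double bond to its oxygen on both sides.

The product is a cyclobutanone. The new bond closes a ring of four carbons, and the ketone carbon is one of them. C6 now bears two hydrogens and is a ring methylene, while C8 keeps its hydrogen and now bears a hydroxyl group.

Geometries from B3LYP-D3(BJ)/def2-SVP; on them electronic energies in the gas phase, barriers from the minimum at the reactant end of the path. Between B3LYP/def2-SVP and B3LYP-D3(BJ)/def2-SVP this step's barrier moves by -0.3 kcal/mol: from 92.5 kcal/mol to 92.2 kcal/mol. Over 95 steps of the class, computed alike, that change has a median of -0.5 kcal/mol; its middle eight tenths run from -1.4 kcal/mol to 0.0 kcal/mol: this step lies inside that span. A small median move, -0.5 kcal/mol: what counts on a next step of this class computed alike is the allowance, 0.9 kcal/mol around the barrier at B3LYP/def2-SVP with the median added: it held in eight of ten or more of these steps. This step's own sum, 92.0 kcal/mol, misses its barrier at B3LYP-D3(BJ)/def2-SVP by 0.2 kcal/mol: within the allowance; with nothing added the two barriers lie 0.3 kcal/mol apart; this step is one of the 95 steps counted.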